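At the reactant end of the path, before any bond has started to change, the step can be read from its drawn structures: `C[C@@H:1]1[CH:9]=[C:5](Br)[CH2:2][C:3](=O)[O:8]1>>C/[CH:1]=[CH:9]/[C:5](Br)=[CH2:2].O=[C:3]=[O:8]`. As drawn, from left to right, this step is a retro-hetero-Diels-Alder loss of carbon dioxide from a 3,6-dihydro-2-pyranone to a diene.

The reactant, `C[C@@H:1]1[CH:9]=[C:5](Br)[CH2:2][C:3](=O)[O:8]1`, is a neutral molecule with a single six-membered ring of five carbons and one oxygen. Going round the ring from the oxygen, O8 is bonded to the carbonyl carbon C3, and C3 is bonded to the methylene carbon C2. C2 is bonded to C5, C5 is joined by the ring's double bond to C9, C9 is bonded to C1, and C1 closes the ring at O8. C3 and O8, with the unlabelled carbonyl oxygen on C3, make up a ring ester group.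

The substituents are few. C5 bears a bromine atom and no hydrogen, and it stands between the methylene carbon C2 and the alkene carbon C9. C1 bears a methyl group and one hydrogen, and it is the one stereocentre as drawn. C9 bears one hydrogen, C2 bears two, and C3 bears only its carbonyl oxygen.

Two bonds break in this step, C2-C3 and C1-O8, and both are ring bonds. No pair of atoms that starts unbonded ends bonded. Every hydrogen stays on its carbon, the bromine atom stays on C5 and the methyl group stays on C1.

Breaking those two bonds opens the ring and gives two molecules. One is carbon dioxide, `O=[C:3]=[O:8]`, built from C3, O8 and the carbonyl oxygen; in it O8-C3 rises to a double bond. The other is the diene `[CH2:2]=[C:5](Br)/[CH:9]=[CH:1]/C`, a chain of the four carbons C2, C5, C9 and C1. In this chain C2-C5 rises to a double bond, C9-C1 rises to a double bond and C5-C9 drops to a single bond. The diene carries the bromine atom on the inner carbon C5 and the methyl group on the outer carbon C1. The stereocentre at C1 is gone in the product, where C1 is an alkene carbon with its double bond drawn as the trans form.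

At B3LYP-D3(BJ)/def2-SVP in the gas phase: electronic energies, counted from the minimum at the reactant end of the path; a bond's progress is the share made of its change in Wiberg bond order between the path's two ends. The step has a barrier of 35.2 kcal/mol and a reaction energy of +0.3 kcal/mol. The saddle point has C2-C3 at 1.74 Å (bond order 0.64) and C1-O8 at 2.22 Å (bond order 0.25). The 409 steps of its class, computed alike, have a median of 53% for how far the two breaking bonds have come at the saddle point, and eight of ten lie between 50% and 56%; here it is 53% on the mean: this step lies inside that span. These steps split at their median reaction energy, -0.4 kcal/mol: the half with the lower reaction energies has its saddle points at a median of 53%, the other half at 54%: within a point of each other: in this class the two halves do not part; this step is of the half with the higher reaction energies. Three classes computed alike, in the order of their median reaction energies, each with that median and with the median of how far the bonds have come at its saddle points: 46 steps of the kind a 1,3-dipolar cycloaddition of a nitrile ylide to an alkyne: -91.5 kcal/mol, 16%; 162 steps of the kind a [3,3]-sigmatropic rearrangement of an allylic cyanate or thiocyanate to an isocyanate or isothiocyanate: -29.8 kcal/mol, 38%; this step's own class, 409 steps: -0.4 kcal/mol, 53%. Of every 100 steps of this step's class 0 have the bond in C2-C3's place further along at the saddle point, 100 the one in C1-O8's place, and in 0 the two are level or no call can be made; in this step C1-O8 is the further along. In this step's class the bonds have come within 3 points of the class's median in eight of ten or more of the steps: so much to allow for on a next step of the class.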